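In `COC(=O)[c:8]1c(=O)o[cH:9][cH:4][cH:6]1.C[CH:7]=[CH2:5]>>COC(=O)[C@:8]12C(=O)O[C@H:9]([CH:4]=[CH:6]1)[CH2:5][C@@H:7]2C`, the bonds that form are C8-C7 and C9-C5; which bonds break?

As drawn, from left to right, this step is a Diels-Alder reaction of a 2-pyrone with an alkene.

As drawn, no bond breaks. C7-C5 drops to a single bond. In the pyrone ring, C8-C6 drops to a single bond, C4-C9 drops to a single bond, and C6-C4 rises to a double bond.

Which molecules stand on the left? The pyrone is a six-membered ring of five carbons and one oxygen, with a ring carbonyl group and, on the neighbouring ring carbon, a methyl ester group. Its partner is propene.

What sits at the reacting atoms? C8 carries the methyl ester group and the ring carbonyl carbon, and it has no hydrogen. C9 carries one hydrogen and the ring oxygen. C7 is the alkene carbon with the methyl group and one hydrogen, and C5 is the methylene end.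

What stands on the right? A bicyclic lactone, with C8 and C9 as its bridgeheads. Three bridges of two atoms each link them: C6 and C4 with their double bond, C7 and C5, and the ring carbonyl carbon with the ring oxygen. C8, C9 and C7 are drawn with defined configuration.

Each reaction energy is taken between the separate, relaxed molecules of the two sides; the two levels differ in how the energy is computed, not in the structures: the geometries are those of B3LYP-D3(BJ)/def2-SVP; all energies are electronic energies in the gas phase.

At B3LYP-D3(BJ)/def2-SVP this step's reaction energy is -26.9 kcal/mol; at ωB97M-V/def2-TZVP it is -32.5 kcal/mol: the reaction energy shifts by -5.6 kcal/mol.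

Within the class, over 317 counted steps, the median shift is -5.2 kcal/mol, with eight of ten between -6.4 kcal/mol and -4.2 kcal/mol; this step is among those counted and lies inside that span.

With a further step of this class in hand, the reaction energy at ωB97M-V/def2-TZVP is estimated as the one at B3LYP-D3(BJ)/def2-SVP less 5.2 kcal/mol, give or take 1.2 kcal/mol, as far as that span reaches from the median; the margin tells how well the one level can stand in for the other in this class, not how accurate either is.

This step by the rule: -26.9 kcal/mol less 5.2 kcal/mol comes to -32.1 kcal/mol, where ωB97M-V/def2-TZVP gives -32.5 kcal/mol, 0.4 kcal/mol away, inside the margin.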